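`COC(=O)[N-:5][N+:6](C)=[CH2:1].CO/[CH:7]=[CH:9]/C`

Two new bonds have to be made, C1-C7 and N5-C9. Nothing breaks outright: C1-N6 drops to a single bond, and C7-C9 drops to a single bond. The reaction as drawn: `COC(=O)[N-:5][N+:6](C)=[CH2:1].CO/[CH:7]=[CH:9]/C>>COC(=O)[N:5]1[N:6](C)[CH2:1][C@H:7](OC)[C@H:9]1C`.

As drawn, from left to right, this step is a 1,3-dipolar cycloaddition of an azomethine imine to an alkene.

Reading the dipole `COC(=O)[N-:5][N+:6](C)=[CH2:1]` atom by atom: C1 is a methylene end, double-bonded to N6. N6 carries a methyl group and the formal positive charge. N5 stands next to N6, carries the formal negative charge and is joined to the carbonyl carbon of the ester group. So the chain C1, N6, N5 has to take up the alkene at its two ends. The alkene `CO/[CH:7]=[CH:9]/C` has two substituted carbons: C7 carries the methoxy group, C9 carries the methyl group, and each keeps one hydrogen. The drawing pairs C1 with C7 and N5 with C9.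

The drawn product `COC(=O)[N:5]1[C@H:9](C)[C@@H:7](OC)[CH2:1][N:6]1C` has a five-membered ring. Three ring atoms come from the dipole and two from the alkene. Going round it: N5, N6, C1, C7, C9, and back to N5. N6 keeps its methyl group, N5 its ester group, and both formal charges are gone. C1 ends up as a ring methylene, with single bonds to N6 and C7. C7 and C9 are stereocentres as drawn.

Two conventions for these notes. Note for later: energies are given in electronic energy at B3LYP-D3(BJ)/def2-SVP in the gas phase and a barrier is counted from the complex of the two partners, unless something else is named. And the charges are IAO charges and the bond orders are of Wiberg's kind, in the IAO basis.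

Now to the path, from the reactant end. On C1-C7 and N5-C9: at 25% of the stretch of the path in which the bonds change, the electronic energy at B3LYP-D3(BJ)/def2-SVP in the gas phase is 7.1 kcal/mol above the complex of the two partners, with C1-C7 at 2.52 Å (bond order 0.14), N5-C9 at 2.42 Å (0.12).

Where does the transition state lie? 43% of the stretch of the path in which the bonds change lies before the transition state.

How high is it? The climb comes out as a barrier of 9.9 kcal/mol at B3LYP-D3(BJ)/def2-SVP in the gas phase, in electronic energy, above the complex of the two partners. Beside it stands a barrier of 13.6 kcal/mol at ωB97M-V/def2-TZVP//B3LYP-D3(BJ)/def2-SVP in the gas phase, in electronic energy, above the complex of the two partners.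

How far have the two forming bonds come at the transition state? At the transition state the two forming bonds stand, on average, at 32% of their change in bond order; under 40% counts as early and over 60% as late, so it is early; the per cent of the stretch measures something else, the place on the way. The path has a single stage.

Then, on C1-C7 and N5-C9, at 97% of the stretch of the path in which the bonds change, the electronic energy at B3LYP-D3(BJ)/def2-SVP in the gas phase is 27.3 kcal/mol below the complex of the two partners, with C1-C7 at 1.57 Å (bond order 0.94), N5-C9 at 1.67 Å (0.85).

The path goes on beyond the point at 97% of that stretch: the energy there is still 12.4 kcal/mol above the minimum at the product end of the path. Over the whole step the calculation gives a reaction energy of -39.7 kcal/mol at B3LYP-D3(BJ)/def2-SVP in the gas phase, in electronic energy, between the minima at the two ends of the path.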